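I begin with what the forecaster could see: the structures and the bonds that change. It could see no number from any calculation. So I put the reaction down as drawn.

`c1c(Cl)ccc(c1)C#CC[C@H]([C:2](=O)[O-:1])S(=O)(=O)c1ccc(C)cc1.[CH3:3][Br:6]>>c1(C#CC[C@@H](S(=O)(=O)c2ccc(cc2)C)[C:2]([O:1][CH3:3])=O)ccc(cc1)Cl.[Br-:6]`

I read it off. The substrate is an anion. It carries a carboxylate, a sulfonyl group on the neighbouring carbon, and a side chain with a triple bond and a chlorophenyl ring. The other partner is the bromomethane. Two bonds change as drawn: O1-C3 forms and C3-Br6 breaks. Bromide comes off as the second product. I commit to that reading and go on.

The drawing shows a substitution of halide by a carboxylate.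

Three questions matter now. What is the barrier? How long is each changing bond at the saddle point? What does that structure look like?

The forecaster reasoned that the sulfonyl group would make this carboxylate less basic than a simple alkyl carboxylate. It expected a barrier somewhat above that of acetate. The forecaster judged bromide a good leaving group. It judged the methyl carbon unhindered. It expected both to keep the barrier in check. On the lengths, the forecaster expected the step to give off energy. It pictured a slightly early but fairly central transition state. It expected the carbon-bromine bond to stretch moderately. It expected the oxygen-carbon bond to remain long there.

That is the whole forecast. I turn to the calculation.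

A neural network potential named OrbMol v2 gave both energies and geometries. Numbers mean gas-phase free energy (Grimme's treatment of low modes, 1 atm and 298 K), measured from the partners' complex, where nothing else is named.

Height comes next. The calculation yields a 14.9 kcal/mol barrier. The blind guess of 17.0 kcal/mol for the barrier lay 2.1 kcal/mol too high. One starting conformer underlies the barrier.

Now the structure itself. I look at the atoms around C3. The saddle point has O1-C3-Br6 at 176° at the saddle.

How far have the bonds changed? Wiberg bond orders and charges are from GFN2-xTB. I note an O1-C3 bond order of 0.31 at the saddle, beside a C3-Br6 bond order of 0.59. One more bond belongs here, on the carboxylate side. I find a C2-O1 bond order of 1.40.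

Now the lengths, one bond at a time. I take the new bond. The product has O1-C3 of length 1.45 Å in the path's last minimum. The saddle point has O1-C3 measuring 2.02 Å at the saddle. The guess of 2.04 Å for O1-C3 was 0.02 Å too long.

Then the bond to bromine. The reactant has C3-Br6 at 1.97 Å at the path's start. The saddle point has C3-Br6 of length 2.39 Å at the transition state. The guess of 2.33 Å for C3-Br6 ended up 0.06 Å too short. The potential was trained to match ωB97M-V in def2-TZVPD.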